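`C[NH:3][CH:7]=[O:2].N[C:9]#[N:8]`

I start with the drawing. N3 carries a methyl group and H3, and it is bonded to C7. C7 carries O2 as a carbonyl oxygen. C9 carries an amino group and is triple-bonded to N8. Partner A is `C[NH:3][CH:7]=[O:2]`, which bears O2, N3, H3 and C7, and partner B is `[N:8]#[C:9]N`, which bears N8 and C9.

Now I list the changes. Three bonds form: C7-H3, N3-N8 and C9-O2. N3-H3 breaks. C7-O2 drops to a single bond, and C9-N8 drops to a double bond. So H3 moves from N3 to C7 in the same step, and the two partners join at both ends. The product is drawn as a five-membered ring.

I fix one definition now. By bond order is meant the Wiberg bond order in the IAO basis, by charge the IAO charge, at B3LYP-D3(BJ)/def2-SVP.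

What should all this cost? The forecaster argued that no good leaving group and no strong nucleophile would assist these changes. It reasoned that N3 would be a poor nucleophile toward N8. It thought the amino group on C9 would make that carbon less electrophilic toward O2. The forecaster concluded that the barrier would have to pay for all of this.

And the geometry? The forecaster reasoned that H3 would travel only a short distance within one fragment. It expected C7-H3 to be on its way to a normal carbon-hydrogen bond at the transition state. The forecaster expected C9-O2 to be still long because O2 would have to approach a deactivated C9. It concluded that C7-H3 would be further along than C9-O2.

I go to the saddle point. The optimised structure has C7-H3 at 1.19 Å and N3-N8 at 2.11 Å and C9-O2 at 2.14 Å and N3-H3 at 1.62 Å at the transition state. The forecast of 1.35 Å for C7-H3 was 0.16 Å too long. For the ring contact at oxygen, the forecast of 1.85 Å for C9-O2 was 0.29 Å too short.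

Next I ask how far each bond has come. C7-H3 has made 68% of its change in bond order, and C9-O2 has made 21% of its change in bond order. The blind forecast that C7-H3 would be further along than C9-O2 at the transition state holds: at the transition state, C9-O2 is less advanced than C7-H3. I check the other two bonds. N3-N8 has made 28% of its change in bond order at the transition state, and N3-H3 has made 76% of its change in bond order. I commit to a position now. On average the four forming and breaking bonds stand at 48% of their change in bond order, and the saddle point is central.

Now the sequence. Along the path the bonds change in one stage. Along the path N3-N8 lags behind N3-H3, and along the path C7-H3 changes before C9-O2.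

Only now do I ask for the height. Unless something else is named, an energy here is an electronic energy at ωB97M-V/def2-TZVP on geometries from B3LYP-D3(BJ)/def2-SVP in the gas phase, and a barrier is counted from the separated molecules. The calculation gives a barrier in electronic energy above the separated molecules at ωB97M-V/def2-TZVP//B3LYP-D3(BJ)/def2-SVP in the gas phase that comes to 95.0 kcal/mol. The blind forecast of 65.0 kcal/mol for the barrier in electronic energy above the separated molecules at ωB97M-V/def2-TZVP//B3LYP-D3(BJ)/def2-SVP in the gas phase was 30.0 kcal/mol too low.

I want to know where the cost sits. The electronic distortion energy of partner A at B3LYP-D3(BJ)/def2-SVP in the gas phase, 103.2 kcal/mol, is larger than that of partner B, 4.4 kcal/mol. Once both are bent, I find an electronic interaction energy of -16.8 kcal/mol between the two distorted partners at the transition state at B3LYP-D3(BJ)/def2-SVP in the gas phase. The 103.2 kcal/mol of electronic energy to distort partner A, the 4.4 kcal/mol of electronic energy to distort partner B and the electronic interaction energy of -16.8 kcal/mol between them add up to the barrier of 90.8 kcal/mol in electronic energy above the separated molecules at B3LYP-D3(BJ)/def2-SVP in the gas phase.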